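Question: how does the transfer of two hydrogen atoms from the ether `CCOC` to the alkene `C=C` run along its path, where does the transition state lie, and how high is the barrier?

Start with the groups on the reacting atoms. In `CO[CH2:1][CH3:8]` the carbon C1 carries a methoxy group through its oxygen, the hydrogen H1, and the neighbouring carbon C8. C8 is the carbon of a methyl end and carries H8; apart from C1 it is bonded to hydrogen alone. In `[CH2:2]=[CH2:9]` the carbons C2 and C9 are two methylene ends joined by a double bond, with no other group on either. The products are `[CH2:8]=[CH:1]OC` and `[CH3:9][CH3:2]`. Two bonds form, H1-C2 and C9-H8. Two bonds break, C1-H1 and C8-H8. C1-C8 rises to a double bond, and C9-C2 drops to a single bond. At the transition state the reacting atoms form a ring of six atoms.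

What would one expect from these structures alone? The forecaster reasoned that the methoxy group on C1 weakens C1-H1 by donation from an oxygen lone pair and makes H1 the more hydride-like hydrogen. It reasoned that C8 has no such help, so that C8-H8 should be the stronger bond. The forecaster therefore expected H1-C2 to change before C8-H8, within one transition state but on a path of two recognisable stages. The forecaster thought that strong bonds to be broken and products only somewhat more stable than the reactants should put the transition state midway. The barrier was expected to be high, since the forecaster saw no conjugative help, a demanding six-centre arrangement and two carbon-hydrogen bonds partly broken at once.

Now the path itself, with two conventions set beforehand. Throughout, energies are given in electronic energy at B3LYP-D3(BJ)/def2-SVP in the gas phase, unless something else is named, and a barrier is counted from the complex of the two partners. Also, the bond orders are of Wiberg's kind, in the IAO basis.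

Look at the reactant end, at the distances from H1 and H8 to the alkene carbons and at the two bonds that still hold these hydrogens: at 2% of the stretch of the path in which the bonds change the electronic energy at B3LYP-D3(BJ)/def2-SVP in the gas phase is 16.9 kcal/mol above the complex of the two partners, with H1-C2 at 1.87 Å (bond order 0.05), C9-H8 at 1.90 Å (0.05), C1-H1 at 1.10 Å (0.89), C8-H8 at 1.11 Å (0.91).

The next thing to ask is where the top of the path lies. The transition state comes at 50% of the stretch of the path in which the bonds change. On the position, the blind forecast that the transition state would be central holds: judged by how far the bond changes have come, the transition state is central.

How high is that top? The calculation finds a 46.3 kcal/mol barrier in electronic energy above the complex of the two partners at B3LYP-D3(BJ)/def2-SVP in the gas phase. Energies on the same geometries at the second level yield a 52.7 kcal/mol barrier in electronic energy above the complex of the two partners at ωB97M-V/def2-TZVP//B3LYP-D3(BJ)/def2-SVP in the gas phase. For the height, the blind forecast of 58.0 kcal/mol for the barrier in electronic energy above the complex of the two partners at B3LYP-D3(BJ)/def2-SVP in the gas phase came out 11.7 kcal/mol too high.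

Then the product end, where the same four distances are worth reading again: at 99% of the stretch of the path in which the bonds change the electronic energy at B3LYP-D3(BJ)/def2-SVP in the gas phase is 16.0 kcal/mol above the complex of the two partners, with H1-C2 at 1.10 Å (bond order 0.91), C9-H8 at 1.09 Å (0.91), C1-H1 at 1.88 Å (0.05), C8-H8 at 1.89 Å (0.05).

Do the bonds change side by side or in turn? For the two new bonds, along the path H1-C2 and C9-H8 change together. For the two bonds of the ether, along the path C1-H1 and C8-H8 change together. The blind forecast that H1-C2 would change before C8-H8 along the path stays open: the calculation does not settle it. As to the shape of the path, the forecast that the path would run in two stages does not hold: the path has a single stage.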